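What can be read off the drawing before any number is asked for? The reactant `C[C@H]1C[O:6][C@@H:8](C)[O:4]1` is a ring of five atoms in which C8 sits between two oxygens, O4 and O6. C8 also bears a methyl group and the hydrogen H8. O6 is joined to a methylene group, and O4 to a ring carbon that carries a second methyl group. The product `C[C@@H](C[O+:6]=[C-:8]C)[OH:4]` is an open chain. Three things must happen on the way: C8-O4 breaks, C8-H8 breaks, and O4-H8 forms. H8, C8 and O4 are therefore the corners of a ring of three atoms at the transition state. In the product C8 keeps only its methyl group and O6, and it is drawn with a negative formal charge beside a positive O6.

What would one expect from these structures alone? The forecaster reasoned that nothing in the reactant helps the ring to open, so the step should cost a great deal of energy. It reasoned that the product would lie high above the closed ring, and that the barrier should stand somewhat above the product. The forecaster concluded that the transition state should therefore be late. The forecaster thought that C8-O4 could stretch while H8 still sat on carbon, and that the hydrogen would cross to O4 afterwards. It pictured a stretching phase and then a transfer phase, so the path would run in two stages.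

Each of these claims needs a number. Two conventions have to be fixed: the level is B3LYP-D3(BJ)/def2-SVP in the gas phase and the energies are given in electronic energy, unless something else is named; a barrier is counted from the minimum at the reactant end of the path; and by bond order is meant the Wiberg bond order in the IAO basis.

Where do the three bonds stand on the way up, and what has been paid there? The calculation gives a point on the climb: at 24% of the stretch of the path in which the bonds change the electronic energy at B3LYP-D3(BJ)/def2-SVP in the gas phase is 46.3 kcal/mol above the minimum at the reactant end of the path, with O4-H8 at 1.92 Å (bond order 0.01), C8-H8 at 1.10 Å (0.91), C8-O4 at 1.98 Å (0.65).

Where on this stretch does the top lie? According to the calculation, the transition state lies at 50% of the stretch of the path in which the bonds change. On its position: the blind forecast that the transition state would be late does not hold: judged by how far the bond changes have come, the transition state is central.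

How high is the top? The calculation gives a 79.5 kcal/mol barrier in electronic energy above the minimum at the reactant end of the path at B3LYP-D3(BJ)/def2-SVP in the gas phase. A second level on the same geometry gives an 82.6 kcal/mol barrier in electronic energy above the minimum at the reactant end of the path at ωB97M-V/def2-TZVP//B3LYP-D3(BJ)/def2-SVP in the gas phase. As for the height, the blind forecast of 77.0 kcal/mol for the barrier in electronic energy above the minimum at the reactant end of the path at B3LYP-D3(BJ)/def2-SVP in the gas phase came out 2.5 kcal/mol too low.

Do the bonds change one by one? The place at which each bond is midway through its change is what has to be known. For the ring bond, C8-O4 reaches half of its change at 48% of the stretch of the path in which the bonds change. For the two bonds to hydrogen, C8-H8 reaches half of its change at 50% of that stretch, and O4-H8 reaches half of its change at 50% of that stretch. On the sequence: the blind forecast that C8-O4 would change before O4-H8 along the path stays open: the calculation does not settle it. On the shape of the path: the forecast that the path would run in two stages does not hold: the path has a single stage.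

What remains to be looked at is the product end: whether H8 has settled on O4, how distant C8 is from both, and what energy is kept. There the calculation shows that at 99% of the stretch of the path in which the bonds change the electronic energy at B3LYP-D3(BJ)/def2-SVP in the gas phase is 70.0 kcal/mol above the minimum at the reactant end of the path, with O4-H8 at 0.97 Å (bond order 0.82), C8-H8 at 2.14 Å (0.05), C8-O4 at 2.53 Å (0.07).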